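`FC(F)[C:2]([CH:6]=[C:7]=[O:9])=[O:8].CO[C:10]#[CH:5]`

A difluoromethyl group sits on C2, the carbonyl carbon that bears O8, and the neighbouring C6 links C2 to the ketene carbon C7, which bears O9. On the other partner a methoxy group sits on C10, and a triple bond joins C10 to C5, which carries a hydrogen. The step as drawn is `FC(F)[C:2]([CH:6]=[C:7]=[O:9])=[O:8].CO[C:10]#[CH:5]>>CO[c:10]1[o:8][c:2](C(F)F)[cH:6][c:7](=[O:9])[cH:5]1`. The step drawn here, read from left to right, is a [4+2] cycloaddition of an alpha-oxoketene with an alkyne to a 4H-pyran-4-one. Two bonds form, O8-C10 and C7-C5. The chain from O8 through C2 and C6 to C7 lies on one side of the new ring, and C10 and C5 lie on the other.

From these structures the forecaster reasoned that the difluoromethyl group on C2 would sharpen the electrophilicity of the ketene carbon C7. The methoxy group was thought to make C5 nucleophilic and to let C10 carry positive charge. The forecaster expected C5 to attack C7 as the natural first contact, so C7-C5 should change before O8-C10. Once that bond was largely made, O8 should close onto C10 with ease. The forecaster pictured a single transition state on a path in two stages. C7-C5 would form up to and through the saddle, and ring closure through O8 and C10 would come on the way down. The forecaster reasoned that a strongly exothermic step and a good pairing of nucleophile and electrophile should make for an early transition state and an easy climb.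

The path can now be read through C7, C5, O8 and C10. Bond orders are Wiberg bond orders in the IAO basis. Barriers are counted from the complex of the two partners; unless something else is named they are given in electronic energy, in the gas phase, at B3LYP-D3(BJ)/def2-SVP. Where does the transition state lie? The transition state comes at 16% of the stretch of the path in which the bonds change. For the pairs O8-C10 and C7-C5 at that place, at 16% of the stretch of the path in which the bonds change the electronic energy at B3LYP-D3(BJ)/def2-SVP in the gas phase is 8.0 kcal/mol above the complex of the two partners, with O8-C10 at 2.68 Å (bond order 0.02), C7-C5 at 2.14 Å (0.29). The blind forecast that the transition state would be early holds: the two forming bonds have made 14% of their change in bond order at the transition state, on average: by that measure (under 40% early, over 60% late) it is early; where it lies on the way, in per cent of the stretch, is another measure.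

How high is the saddle? The calculation gives a 13.1 kcal/mol barrier in electronic energy above the complex of the two partners at ωB97M-V/def2-TZVP//B3LYP-D3(BJ)/def2-SVP in the gas phase. The path's own profile has an 8.0 kcal/mol barrier in electronic energy above the complex of the two partners at B3LYP-D3(BJ)/def2-SVP in the gas phase. The blind forecast of 12.0 kcal/mol for the barrier in electronic energy above the complex of the two partners at B3LYP-D3(BJ)/def2-SVP in the gas phase came out 4.0 kcal/mol too high.

Which of the two forming bonds moves sooner? The blind forecast that C7-C5 would change before O8-C10 along the path holds: along the path C7-C5 changes before O8-C10. For C7-C5 in the calculation, C7-C5 reaches half of its change at 30% of the stretch of the path in which the bonds change; for O8-C10, O8-C10 reaches half of its change at 72% of that stretch. On the shape of the path, the blind forecast that the path would run in two stages does not hold: along the path the bonds change in one stage.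

For O8-C10 and C7-C5 once more, at 97% of the stretch of the path in which the bonds change the electronic energy at B3LYP-D3(BJ)/def2-SVP in the gas phase is 47.3 kcal/mol below the complex of the two partners, with O8-C10 at 1.48 Å (bond order 0.94), C7-C5 at 1.47 Å (1.06). The point at 97% of that stretch is not the path's end: its energy stands 19.9 kcal/mol above the minimum at the product end of the path. The step has a reaction energy of -67.2 kcal/mol in electronic energy between the minima at the two ends of the path at B3LYP-D3(BJ)/def2-SVP in the gas phase.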